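Which bonds change in this step, and what does its barrier come to in two kinds of calculation?

Let us begin with the groups around the reacting atoms in the drawing: `CCC[CH2:9][CH2:1][O:2][C:7](SC)=[S:5]>>CCC[CH:9]=[CH2:1].CS[C:7](=[O:2])[SH:5]`. As drawn, from left to right, this step is a Chugaev elimination.

The reactant `CCC[CH2:9][CH2:1][O:2][C:7](=[S:5])SC` is a xanthate ester with an unbranched pentyl chain. C1 is the methylene carbon at the oxygen end of that chain, and it carries O2. C9 is the next carbon along the chain. It is also a methylene carbon, and it bears H9, a second hydrogen and the propyl remainder of the chain. O2 links C1 to C7. C7 is the thiocarbonyl carbon: it holds S5 by a double bond, O2 by a single bond and a methylthio group by a single bond. The methylthio group stays on C7 and the propyl group stays on C9, and neither of them is among the bonds that change.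

Now to the bonds that do change. S5 is the atom that receives H9, so the H9-S5 bond forms and the H9-C9 bond breaks. The C1-O2 bond breaks as well. At the saddle point the reacting atoms H9, C9, C1, O2, C7 and S5 form a ring of six atoms. Two molecules come out of the step. In the alkene `[CH2:1]=[CH:9]CCC`, C9-C1 rises to a double bond. In `CS[C:7](=[O:2])[SH:5]`, O2-C7 rises to a double bond, C7-S5 drops to a single bond, and S5 now bears the former H9.

Gas phase, electronic energies, barriers from the reactant at its lowest located minimum; the geometries come from B3LYP-D3(BJ)/def2-SVP. From M06-2X/def2-TZVP to ωB97M-V/def2-TZVP this step's barrier goes from 46.7 kcal/mol to 44.8 kcal/mol: by -1.9 kcal/mol. That move has a median of -1.6 kcal/mol in its class (105 steps computed alike) and runs from -2.0 kcal/mol to -1.1 kcal/mol in eight of ten: this step lies inside that span. In eight of ten or more of these steps the class's median, added to the barrier at M06-2X/def2-TZVP, gave the barrier at ωB97M-V/def2-TZVP to within 0.5 kcal/mol: on a next step of the class computed alike allow for that much. This step's own sum, 45.1 kcal/mol, misses its barrier at ωB97M-V/def2-TZVP by 0.3 kcal/mol: within the allowance; without the median added the miss is 1.9 kcal/mol; this step is one of the 105 steps counted.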